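`O=C(c1ccc2ccccc2c1)n1ccc2c1CCC[C:3]2=[O:7].[IrH+:6]<-1<-2<-3<-4<-5(<-[c]6(C)[c]1([c-]4(C)[c]3([c]26C)C)C)[N:1](CC[NH2:5]5)S(=O)(c1ccc(C)cc1)=O`

The organic partner is a ketone, C3-O7, on a six-membered ring fused to a pyrrole, whose nitrogen carries a naphthoyl group, and it meets an iridium hydride. Here is the step: `O=C(c1ccc2ccccc2c1)n1ccc2c1CCC[C:3]2=[O:7].[IrH+:6]<-1<-2<-3<-4<-5(<-[c]6(C)[c]1([c-]4(C)[c]3([c]26C)C)C)[N:1](CC[NH2:5]5)S(=O)(c1ccc(C)cc1)=O>>O=C(c1ccc2ccccc2c1)n1ccc2c1CCC[C@@H:3]2[OH:7].[Ir+:6]1<-2<-3<-4<-5(<-[c]6([c]2(C)[c]3([c-]4(C)[c]65C)C)C)[N:1](CC[NH:5]1)S(=O)(=O)c1ccc(C)cc1`

The ligands of Ir6 at the start include pentamethylcyclopentadienyl and a tosylated ethylenediamine. Ir6 holds H6 and the diamine nitrogens N1 and N5; N1 carries the tosyl group and N5 carries H5. The whole is neutral, as the charges drawn on the metal and on its ring cancel. As drawn, the step is a transfer of two hydrogens, one from iridium and one from nitrogen, to a carbonyl group. As drawn, C3-H6 and O7-H5 form while Ir6-H6 and N5-H5 break. A neural network potential named OrbMol v2 produced the energies and coordinates. The drawn end is the alcohol, with C3 as a stereocentre. At the start and at the end the two molecules form one complex. In the arrangement computed, the aromatic ring on C3 points away from the ring ligand of Ir6.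

The forecaster had the drawing, the kind of step, the method and a note on the starting form, but no number. The forecaster took the iridium hydride as strongly hydridic, with the electron-rich ring ligand pushing density onto the metal and the sulfonamide nitrogen N1 tuning it. It saw the N5-H5 proton, acidified by the metal, reaching O7 to set up a six-membered, outer-sphere arrangement, with H6 moving to C3 first and H5 following late. It judged the ketone only moderately deactivated, as the pyrrole fed C3 while the acyl group on the pyrrole nitrogen drew that feed away. The naphthoyl group seemed remote, acting through dispersion contact alone, and with a bound minimum as the start it looked for a modest barrier. It weighed the lost conjugation and the conversion of a stable hydride into an unsaturated amido complex against nitrogen donation into iridium and an alcohol still held to the amido, and settled on mild endothermicity. At the saddle point it pictured Ir6-H6 stretched modestly and H6 still well off C3, though fairly advanced, as hydride transfer dominated the event.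

Follow H6 first. Before the step Ir6-H6 is 1.58 Å, at the saddle point 1.81 Å. At the saddle point C3-H6 is 1.30 Å, after the step 1.10 Å. The forecast of 1.52 Å for C3-H6 at the saddle point came out 0.22 Å too long, and for Ir6-H6 at the transition state the guess stood at 1.74 Å, 0.07 Å too short. Then follow H5. N5-H5 is 1.02 Å before the step and 1.23 Å in the transition structure. O7-H5 is 0.97 Å after the step. The saddle-point length of O7-H5 is left out, as the method fixes it less well. The angle N5-H5-O7 is 166° in the transition structure. Now take the frame around these hydrogens. At the transition state O7-C3 stands at 1.32 Å; it is 1.23 Å before the step and 1.42 Å after the step. At the saddle point Ir6-N5 measures 2.08 Å; it is 2.14 Å before the step and 1.96 Å after the step. Ir6-N1 passes from 2.12 Å before the step to 2.09 Å at the saddle and to 2.03 Å after the step.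

The energies come last. OrbMol v2 approximates ωB97M-V/def2-TZVPD; a small network taught at this level on like steps corrected the electronic energies. The electronic energies include no zero-point energy, and a hydrogen moves in this step. The scale is gas-phase electronic energy, from the first minimum. The step takes a climb of 30.9 kcal/mol to the saddle point. The barrier is counted from one conformer and arrangement of the partners, and a lower one may exist. On the barrier the forecaster gave 9.0 kcal/mol, which is 21.9 kcal/mol too low. The end lies 16.0 kcal/mol above the start, which leaves a return barrier of 14.9 kcal/mol. The guess for end minus start, 5.0 kcal/mol, was 11.0 kcal/mol too low.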